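`COC(=O)[C:7](C#N)=[N+:8]=[N-:4].FC(F)(F)[C:2]#[N:3]`

Ring to keep in view: five reacting atoms at the saddle point, C7, N8, N4, N3 and C2, in `COC(=O)[C:7](C#N)=[N+:8]=[N-:4].FC(F)(F)[C:2]#[N:3]>>COC(=O)[C@:7]1(C#N)[N:8]=[N:4][N:3]=[C:2]1C(F)(F)F`. The step drawn here, read from left to right, is a 1,3-dipolar cycloaddition of a diazo compound to a cyano group.

The diazo compound has C7 as its carbon end, and C7 carries a methyl ester group and a cyano group. From C7 the chain runs to N8, which has the formal plus charge, and on to the terminal N4, which has the formal minus charge. C7-N8 and N8-N4 are both drawn double. The other molecule is trifluoroacetonitrile: C2 bears a trifluoromethyl group and is triple-bonded to N3. Two bonds form: C7-C2 joins the diazo carbon to the cyano carbon of the partner, and N4-N3 joins the terminal nitrogen to the cyano nitrogen of the partner. C7-N8 drops to a single bond. C2-N3 drops to a double bond. The product has a new ring of five atoms, two carbons and three nitrogens. In it C7 is a saturated ring carbon with four different neighbours: the ester group, the cyano group, N8 and C2. C2 bears the trifluoromethyl group, C7 and the double bond to N3. N3 is bonded to N4, and N8 and N4 carry no formal charge in the product.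

B3LYP-D3(BJ)/def2-SVP, gas phase, for energies, geometries and harmonic frequencies alike; in this class two molecules meet at the saddle point, and both barriers count from the separated molecules. Zero-point energy is what a molecule's vibrations keep at absolute zero; a barrier takes in its change from starting point to saddle point. With zero-point energy the barrier of this step reads 20.3 kcal/mol, in electronic energy 19.7 kcal/mol: they differ by the correction, +0.6 kcal/mol. With 57 of the class's steps counted the median correction is +1.4 kcal/mol; four in five range from +0.9 kcal/mol to +1.8 kcal/mol; the step told here lies under that range. The electronic barrier of a further step, raised by 1.4 kcal/mol, estimates the barrier with zero-point energy; the margin, 0.5 kcal/mol, was enough for at least four in five counted steps. Checked on this step itself: 21.1 kcal/mol from the rule, 20.3 kcal/mol from the calculation, a distance of 0.8 kcal/mol, outside the margin.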